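On seeing the structures, the forecaster thought of an internal proton transfer within a species that carries both formal charges. In the reactant `C=[NH+:2]/[C:4](C)=[C:3](/C(C)=O)[O-:9]` the nitrogen N2 bears the positive formal charge and the hydrogen H2, and the oxygen O9 on C3 bears the negative one. In the product `C=[N:2]/[C:4](C)=[C:3](/C(C)=O)[OH:9]` both atoms are drawn neutral. N2-H2 breaks and O9-H2 forms. N2 is bonded to C4, C4 to C3, and C3 to O9, so the reacting atoms with H2 close a ring of five atoms.

The forecaster reasoned that such a ring would keep the nitrogen-hydrogen bond from pointing straight at the oxygen. It reasoned that the proton would therefore travel a bent route, and that this should leave the reactant as a minimum with some barrier in front of it. The forecaster argued that separated charges should be costly without a surrounding medium, and that the neutral conjugated product should lie well below the reactant. The acetyl group on C3 was mistakenly thought to share the negative charge of the oxygen, which the forecaster judged would temper its basicity somewhat; in fact the group is cross-conjugated, so it can stabilise that charge inductively but cannot share it by resonance. From a transfer of this kind the forecaster expected a barrier of small size. The forecaster inferred that the transition state should look like the reactant. It pictured the bond to nitrogen as only slightly stretched and expected the bond to oxygen to be still long, with the saddle point placed early.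

The geometry comes before the energies. The calculation gives N2-H2 measuring 1.04 Å at the reactant end of the path, and the new bond ends with O9-H2 measuring 0.99 Å at the product end of the path. Between these two minima the saddle point shows 1.30 Å for O9-H2 and 1.26 Å for N2-H2 at the transition state. It carries a single imaginary frequency of 1401i cm-1, and within that mode O9-H2 makes up 56% of the stretching of the two forming and breaking bonds in the imaginary mode.

Distances say where the proton is; how the bonding is shared between the two heavy atoms is a separate question. For that question, charges are IAO charges and bond orders are Wiberg bond orders in the IAO basis, at B3LYP-D3(BJ)/def2-SVP. The calculation gives a bond order of 0.50 for N2-H2 at the transition state and a bond order of 0.37 for O9-H2. Counted as progress, N2-H2 has covered 43% of the way to its product bond order, and O9-H2 has covered 44% of the way to its product bond order. As for the sequence, along the path O9-H2 and N2-H2 change together, and along the path the bonds change in one stage. The carbon skeleton of the ring takes part as well: the calculation gives a bond order of 1.35 for C3-O9 at the transition state and a bond order of 1.38 for C3-C4. The charges on the transferring centres can be followed too. The oxygen carries a charge of -0.51 e on O9 at the reactant end of the path and a charge of -0.50 e on O9 at the transition state. The hydrogen carries a charge of 0.30 e on H2 at the reactant end of the path and a charge of 0.29 e on H2 at the transition state.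

The remaining question is how high the saddle point stands. The convention is this: unless something else is named, an energy here is an electronic energy at ωB97M-V/def2-TZVP on geometries from B3LYP-D3(BJ)/def2-SVP in the gas phase, and a barrier is counted from the minimum at the reactant end of the path. Across the three methods applied, the same saddle point gives a barrier in electronic energy above the minimum at the reactant end of the path in the gas phase of 6.2 kcal/mol at B3LYP-D3(BJ)/def2-SVP, 6.0 kcal/mol at M06-2X/def2-TZVP and 6.0 kcal/mol at ωB97M-V/def2-TZVP. For the whole step the calculation gives a reaction energy of -9.2 kcal/mol in electronic energy between the minima at the two ends of the path at ωB97M-V/def2-TZVP//B3LYP-D3(BJ)/def2-SVP in the gas phase.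

The items of the forecast can now be taken one at a time. On the height of the barrier: the blind forecast of 4.0 kcal/mol for the barrier in electronic energy above the minimum at the reactant end of the path at ωB97M-V/def2-TZVP//B3LYP-D3(BJ)/def2-SVP in the gas phase came out 2.0 kcal/mol too low, which counts as a hit. On the forming bond: the blind forecast of 1.30 Å for O9-H2 at the transition state came out exactly right, which counts as a hit. On the breaking bond: the forecast of 1.22 Å for N2-H2 came out 0.04 Å too short, which counts as a hit. On the position of the saddle point along the path: the blind forecast that the transition state would be early does not hold: the saddle point is central.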